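`[RhH2+:1]<-1<-2(<-[P:2](C)(C)c3c(cccc3)[P:3]2(C)C)(<-[CH2:6]=[CH:5]1CN(C1c2c(cccc2)C(C=1)=O)[C@H]1c2ccccc2CC1)<-[OH]C>>[RhH+:1]<-1(<-[P:3](C)(c2ccccc2[P:2]1(C)C)C)([C@@H:5](CN(C1=CC(c2ccccc21)=O)[C@@H]1CCc2ccccc21)[CH3:6])<-[OH]C` We start at the far end, on the indane, a benzene ring fused to a five-membered ring, where the ring carbon beside the benzene carries the nitrogen. That nitrogen also holds a second fused five-membered ring, with a ketone and a ring double bond, and a methylene that leads us to C5. C5 is double-bonded to the terminal C6, and this pair sits side-on at Rh1, which also carries H1 and another hydrogen. Geometries and energies were computed with OrbMol v2, a neural network potential. The ligands on Rh1 at the start include bis(dimethylphosphino)benzene and methanol. At the start the alkene is already lined up with the bond from Rh1 to H1. The step is an insertion of an alkene into one rhodium-hydrogen bond of a cationic dihydride. C6-H1 forms, and Rh1-H1 and Rh1-C6 pass into an agostic contact. This is a single step of the cycle, from a complex treated as formed.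

The forecaster worked from the kind of step, the drawing and a short note on the start, with no number in hand. It took the metal for an electron-poor cationic rhodium centre under a compact, strongly donating chelate with small methyl groups, and it reasoned that the aligned alkene needed little reorganisation before H1 slid a short way onto C6 while C5 tightened onto Rh1. It judged that the hydride staying on the metal kept the other ligands loosely held and that the positive charge activated a weakly held alkene, and together these pointed to an early, easy shift. Methanol it treated as a weak spectator that steadied the opening site and stayed on the metal throughout. The methylene on C5, with its large nitrogen substituent, seemed to add a little steric strain as C5 became a secondary alkyl centre, yet the electron-withdrawing amino group made the alkene more receptive to the hydride, and the open terminal carbon was the undemanding end to attack. It therefore looked for a small barrier and an early to intermediate saddle point, with H1 keeping contact with the metal as it moved.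

Now we put the calculation on the board, starting with the bonds that move. Rh1-H1 runs from 1.58 Å before the step to 1.62 Å at the saddle point and to 1.84 Å after the step. On Rh1-H1 in the transition state the forecaster gave 1.68 Å, which is 0.06 Å too long. Before the step Rh1-C6 is 2.27 Å, at the saddle point 2.23 Å, after the step 2.32 Å. After the step C6-H1 measures 1.18 Å. The saddle-point length of C6-H1 is left out, as the method fixes it less well. Though it is not drawn, at the end H1 and C6 are still held by Rh1, an agostic contact. We turn to the alkene carbons. C5-C6 goes from 1.37 Å before the step to 1.42 Å in the transition state and to 1.50 Å after the step. Rh1-C5 is 2.17 Å at the saddle point and 2.09 Å after the step. The chelate takes its share of the motion. At the transition state Rh1-P3 measures 2.31 Å; it is 2.36 Å before the step and 2.23 Å after the step. Rh1-P2 moves from 2.25 Å through 2.30 Å at the saddle to 2.34 Å.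

Then we write down the energies. OrbMol v2 aims to copy ωB97M-V/def2-TZVPD; a small network trained at that level on like steps corrected the electronic energies. Zero-point energy is missing from the electronic energies, while a hydrogen moves in this step. Counting starts at the starting minimum, in gas-phase electronic energy. The board now reads a 5.5 kcal/mol barrier. The path started from one initial conformer. The step ends 1.0 kcal/mol below its start. The forecast of 6.0 kcal/mol for the barrier turned out 0.5 kcal/mol too high. One arrangement of the ligands was computed. The whole is a singly charged cation, computed without a counterion.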